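What can be read off the drawing before any energy is known? In `c1ccc(O[C:1]([S:3][CH2:2][CH:4]=[CH2:7])=[CH2:8])cc1` the carbon C1 bears three things: a phenoxy group through its oxygen, the sulfur S3, and the terminal methylene C8. S3 in turn bears an allyl group, made of C2, C4 and the terminal methylene C7. The product is `c1ccc(O[C:1](=[S:3])[CH2:8][CH2:7][CH:4]=[CH2:2])cc1`. To get there, C8-C7 forms and S3-C2 breaks. C1-S3 rises to a double bond, and C2-C4 rises to a double bond. C8-C1 drops to a single bond, and C4-C7 drops to a single bond. The reacting atoms form a ring of six atoms at the transition state, and its shape is a boat.

What would one say of the energies from the structures alone? The forecaster reasoned that both sides enjoy help from their heteroatoms and that the carbon-sulfur double bond of the product is a weak one. It expected some gain from the trade of an allyl-sulfur bond for a carbon-carbon bond. The forecaster thought that the long bonds of sulfur and the phenoxy group on C1 should ease the shift. It expected the boat shape to add a cost through eclipsing across the new bond.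

Which convention has to be fixed before a number means anything? Here energies are given in electronic energy at ωB97M-V/def2-TZVP//B3LYP-D3(BJ)/def2-SVP in the gas phase, unless something else is named, and a barrier is counted from the reactant at its lowest located minimum. How high is the climb, then? The calculation finds a 28.7 kcal/mol barrier in electronic energy above the reactant at its lowest located minimum at ωB97M-V/def2-TZVP//B3LYP-D3(BJ)/def2-SVP in the gas phase. On that height, the blind forecast of 29.0 kcal/mol for the barrier in electronic energy above the reactant at its lowest located minimum at ωB97M-V/def2-TZVP//B3LYP-D3(BJ)/def2-SVP in the gas phase lies 0.3 kcal/mol over the calculated value and counts as a hit. Where does the product lie? The two sides are separated by a reaction energy of -13.6 kcal/mol in electronic energy between the separate, relaxed molecules of the two sides at ωB97M-V/def2-TZVP//B3LYP-D3(BJ)/def2-SVP in the gas phase. The blind forecast of -7.0 kcal/mol for the reaction energy in electronic energy between the separate, relaxed molecules of the two sides at ωB97M-V/def2-TZVP//B3LYP-D3(BJ)/def2-SVP in the gas phase lies 6.6 kcal/mol over the calculated value.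

From where is the climb counted? A second starting point exists on the path itself, and counting from it yields a 27.1 kcal/mol barrier in electronic energy above the minimum at the reactant end of the path at ωB97M-V/def2-TZVP//B3LYP-D3(BJ)/def2-SVP in the gas phase.

What does another level make of the same geometries? Side by side, keeping the structures of the saddle point and of the minima on both sides as B3LYP-D3(BJ)/def2-SVP gave them, the barrier in electronic energy above the reactant at its lowest located minimum in the gas phase is 20.9 kcal/mol at B3LYP-D3(BJ)/def2-SVP, 22.3 kcal/mol at B3LYP/6-31G(d), 27.4 kcal/mol at M06-2X/def2-TZVP, 23.2 kcal/mol at PBE0-D3(BJ)/def2-SVP and 28.7 kcal/mol at ωB97M-V/def2-TZVP. The shifts can be stated one at a time. To begin, set against B3LYP-D3(BJ)/def2-SVP, B3LYP/6-31G(d)//B3LYP-D3(BJ)/def2-SVP raises the barrier, counted from the reactant at its lowest located minimum, by 1.4 kcal/mol, both in electronic energy in the gas phase. Next, set against B3LYP-D3(BJ)/def2-SVP, PBE0-D3(BJ)/def2-SVP//B3LYP-D3(BJ)/def2-SVP raises the barrier, counted from the reactant at its lowest located minimum, by 2.3 kcal/mol, both in electronic energy in the gas phase. Finally, set against B3LYP-D3(BJ)/def2-SVP, M06-2X/def2-TZVP//B3LYP-D3(BJ)/def2-SVP raises the barrier, counted from the reactant at its lowest located minimum, by 6.5 kcal/mol, both in electronic energy in the gas phase.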